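Let us start with what the drawing of `CC#[C:5][N:6](C)[C-:2]=[NH2+:7]` shows us. N6 carries three groups: a methyl group, the alkynyl carbon C5, and the carbon C2. C5 is one end of a triple bond whose other end bears a methyl group. C2 is drawn with a negative formal charge and has two neighbours only, N6 and N7. N7 is drawn with a positive formal charge, two hydrogens and a double bond to C2.

Now we look at the product, `CC#[C:5]/[C:2](=[N:6]/C)[NH2:7]`. The propynyl group has left N6 and sits on C2. So C2-C5 forms and N6-C5 breaks, in the same step. In the drawing C2-N6 rises to a double bond, and C2-N7 drops to a single bond, which leaves N7 as an amino group. At the saddle point C2, C5 and N6 form a three-membered ring, and N7 stands outside that ring.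

The saddle point and the minima on both sides of it are optimised at B3LYP-D3(BJ)/def2-SVP, and every other level we bring in is a single point on those structures. How high is the barrier for this shift of the propynyl group? How does the number differ when we name another level? For bookkeeping, what follows is electronic energy at B3LYP-D3(BJ)/def2-SVP in the gas phase wherever nothing else is named, with each barrier counted from the minimum at the reactant end of the path.

We take the dispersion term by itself to begin with: at B3LYP-D3(BJ)/def2-SVP, in electronic energy, the D3(BJ) dispersion term moves the barrier, counted from the minimum at the reactant end of the path, by 0.1 kcal/mol, which counts as about the same. Then we turn to the two levels with the triple-zeta basis set. According to the calculation, in electronic energy in the gas phase, the change from B3LYP-D3(BJ)/def2-SVP to M06-2X/def2-TZVP//B3LYP-D3(BJ)/def2-SVP raises the barrier, counted from the minimum at the reactant end of the path, by 4.2 kcal/mol. For the remaining level, in electronic energy in the gas phase, the change from B3LYP-D3(BJ)/def2-SVP to ωB97M-V/def2-TZVP//B3LYP-D3(BJ)/def2-SVP raises the barrier, counted from the minimum at the reactant end of the path, by 5.6 kcal/mol.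

With the shifts on the board we write the barriers themselves next to them: the barrier in electronic energy above the minimum at the reactant end of the path in the gas phase, always with the saddle point and the minima on both sides as optimised at B3LYP-D3(BJ)/def2-SVP, comes to 41.9 kcal/mol at B3LYP-D3(BJ)/def2-SVP, 42.0 kcal/mol at B3LYP/def2-SVP, 46.1 kcal/mol at M06-2X/def2-TZVP and 47.5 kcal/mol at ωB97M-V/def2-TZVP.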